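In both reactions the same diene, `C=C/C=C\C`, meets an imine with a methyl group on its nitrogen, and the same atoms react. The 4-pyridyl case is drawn as `C/[CH:5]=[CH:2]\[CH:8]=[CH2:7].C/[N:3]=[CH:4]/c1ccncc1>>C[C@@H:5]1[CH:2]=[CH:8][CH2:7][C@H:4](c2ccncc2)[N:3]1C`. Two bonds form: C7, the methylene end of the diene, joins C4 of the imine, and C5, the diene carbon that carries the methyl group, joins N3. The product holds a ring of six atoms. In it C8-C2 rises to a double bond, while C7-C8, C2-C5 and C4-N3 each drop to a single bond.

The one change sits on C4: the ethyl member carries an ethyl group there, the 4-pyridyl member a 4-pyridyl ring. The varied group therefore stands directly on an atom that gains a bond, and N3, the other imine atom that gains one, is its neighbour. What does this exchange do to the barrier? And what differs at the transition state, at C4 and at N3?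

For the energies, here the level is ωB97M-V/def2-TZVP//B3LYP-D3(BJ)/def2-SVP in the gas phase, energies are told in electronic energy and a barrier is measured from the separated molecules, save where something else is named. In the calculation, going from the ethyl member to the 4-pyridyl member lowers the barrier in electronic energy above the separated molecules at ωB97M-V/def2-TZVP//B3LYP-D3(BJ)/def2-SVP in the gas phase by 1.4 kcal/mol, from 29.8 kcal/mol to 28.4 kcal/mol. At the level used for the geometries, the barrier in electronic energy above the separated molecules at B3LYP-D3(BJ)/def2-SVP in the gas phase for the 4-pyridyl member, 21.7 kcal/mol, is lower than that for the ethyl member, 24.0 kcal/mol.

Now to the transition states, where charges are IAO charges and bond orders are Wiberg bond orders in the IAO basis, at B3LYP-D3(BJ)/def2-SVP. The changed group stands on C4. The bond to ask about next is C7-C4: how far has it come? In the optimised structures, the share of its change in bond order that C7-C4 has made at the transition state of the ethyl member, 33%, is larger than that at the transition state of the 4-pyridyl member, 26%. And what of the bond at the neighbouring atom, C5-N3? Here the share of its change in bond order that C5-N3 has made at the transition state of the ethyl member, 44%, is smaller than that at the transition state of the 4-pyridyl member, 52%. Which of the two new bonds has come further in the 4-pyridyl member? The answer is that at the transition state of the 4-pyridyl member, C5-N3 is further along than C7-C4. Where on the path do these structures stand? The calculation places them so that the transition state is early in both members.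

Then the charges on the reacting atoms. At the two ends of the diene, the two members are about the same in the charge on C7 and the charge on C5, all at the transition state. On the imine, at the atom that bears the changed group, the charge on C4 at the transition state of the ethyl member, 0.01 e, is more positive than that at the transition state of the 4-pyridyl member, -0.03 e. At the end of the step, the reaction energy in electronic energy between the separate, relaxed molecules of the two sides at ωB97M-V/def2-TZVP//B3LYP-D3(BJ)/def2-SVP in the gas phase for the ethyl member, -31.4 kcal/mol, is higher than that for the 4-pyridyl member, -32.5 kcal/mol. The remaining reacting atom is N3, and there the charge on N3 at the transition state of the 4-pyridyl member, -0.21 e, is more positive than that at the transition state of the ethyl member, -0.25 e.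

Does the charge on N3 go along with the barrier in this pair?

In this pair the lower barrier in electronic energy above the separated molecules at ωB97M-V/def2-TZVP//B3LYP-D3(BJ)/def2-SVP in the gas phase goes with the less negative charge on N3 at the transition state.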